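In the reactant `C=[C:3]=[N:4][C:1](=O)[N:6](C)C` the dimethylamino nitrogen N6 carries two methyl groups and is bonded to the carbonyl carbon C1. C1 is joined through the nitrogen N4 to C3, the central carbon of a cumulated unit that ends in a methylene group. In the product `C=[C:3]([N:4]=[C:1]=O)[N:6](C)C` the same nitrogen, with both methyl groups, stands on C3, which keeps its double bond to the methylene end, while C1, N4 and the oxygen make up an isocyanate group. Read off the drawings, N6-C3 forms and N6-C1 breaks. The bond C3-N4 drops to a single bond, and N4-C1 rises to a double bond. The four reacting atoms C1, N4, C3 and N6 form a ring of four atoms at the transition state, so the amino group travels across N4 from one carbon to the other.

What would one expect from these structures alone? The forecaster reasoned that C3 is the electrophilic site of the cumulated unit and that N6 should act as the nucleophile toward it. It reasoned that the new bond to C3 would be made first and that the old bond to C1 would let go only afterwards. The forecaster concluded that the path would run in two stages through a single transition state. On the height of the barrier, the forecaster thought that a good pairing of nucleophile and electrophile should be weighed against the cost of a four-membered ring and of taking N6 out of conjugation with the carbonyl group. The forecaster judged that the transition state would lie midway between the two ends.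

Following the path calls for two conventions. For the energies, the level is B3LYP-D3(BJ)/def2-SVP in the gas phase and the energies are given in electronic energy, unless something else is named; a barrier is counted from the minimum at the reactant end of the path. For the bonds, the bond orders are of Wiberg's kind, in the IAO basis.

The place to begin is the pair of bonds at N6, the one to C3 and the one to C1, on the reactant side of the path: 25% into the stretch of the path in which the bonds change, the electronic energy at B3LYP-D3(BJ)/def2-SVP in the gas phase stands at 24.9 kcal/mol above the minimum at the reactant end of the path; N6-C3 is 2.43 Å long (bond order 0.04), N6-C1 is 1.43 Å long (0.99). The next thing to ask is where the top of the profile lies and how high it is. On the location, the transition state comes at 43% of the stretch of the path in which the bonds change. For its height the calculation gives a barrier of 35.3 kcal/mol in electronic energy above the minimum at the reactant end of the path at B3LYP-D3(BJ)/def2-SVP in the gas phase. A single-point energy on the same geometries gives a barrier of 34.6 kcal/mol in electronic energy above the minimum at the reactant end of the path at ωB97M-V/def2-TZVP//B3LYP-D3(BJ)/def2-SVP in the gas phase. On the height: the blind forecast of 28.0 kcal/mol for the barrier in electronic energy above the minimum at the reactant end of the path at B3LYP-D3(BJ)/def2-SVP in the gas phase came out 7.3 kcal/mol too low. On the position: the blind forecast that the transition state would be central does not hold: judged by how far the bond changes have come, the transition state is early.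

Beyond the top, the same two bonds at N6 are again what to look at, now on the product side: 75% into the stretch of the path in which the bonds change, the electronic energy at B3LYP-D3(BJ)/def2-SVP in the gas phase stands at 14.6 kcal/mol above the minimum at the reactant end of the path; N6-C3 is 1.48 Å long (bond order 0.93), N6-C1 is 1.86 Å long (0.39).

Two questions about the course of the path remain. On the sequence of the two bonds at N6: the blind forecast that N6-C3 would change before N6-C1 along the path has the numbers leaning for it: on the product side they put N6-C3 ahead, though not by enough on every measure for a firm call. On the number of stages: the forecast that the path would run in two stages does not hold: along the path the bonds change in one stage.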